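Which bonds change, and between which atoms, in the reaction `C[C:1]1=[C:8](F)[CH2:5][C:3](=O)[O:9][CH2:2]1>>C[C:1]([C:8](F)=[CH2:5])=[CH2:2].O=[C:3]=[O:9]`? The step drawn here, read from left to right, is a retro-hetero-Diels-Alder loss of carbon dioxide from a 3,6-dihydro-2-pyranone to a diene.

The bonds to break are C5-C3 and C2-O9, and no new bond joins two atoms that are apart in the reactant. Four further bonds change their order. C5-C8 rises to a double bond. C1-C2 rises to a double bond. O9-C3 rises to a double bond. C8-C1 drops to a single bond.

The reactant `C[C:1]1=[C:8](F)[CH2:5][C:3](=O)[O:9][CH2:2]1` is a six-membered ring of five carbons and one oxygen. Going round the ring, the atoms are C1, C8, C5, C3, O9 and C2. C1 bears a methyl group and C8 bears a fluorine atom, and these two carbons share the only carbon-carbon double bond of the ring. C5 is a methylene group between C8 and C3. C3 is the carbonyl carbon: it bears the exocyclic oxygen and a single bond to the ring oxygen O9. C2 is a methylene group between O9 and C1. Neither C1 nor C8 bears a hydrogen.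

Two molecules stand on the right of the arrow, and the ring is gone. C3, O9 and the exocyclic oxygen make up carbon dioxide, `O=[C:3]=[O:9]`, with C3 now bearing two double bonds to oxygen. The remaining five ring and substituent carbons make up the open-chain diene `[CH2:2]=[C:1](C)[C:8](=[CH2:5])F`, whose two new double bonds end in the methylene groups C5 and C2, with the methyl group on C1 and the fluorine atom on C8.

Counted from the reactant at its lowest located minimum; in this class one molecule passes through the saddle point; all at B3LYP-D3(BJ)/def2-SVP in the gas phase, the geometries and harmonic frequencies too. Vibrations keep half a quantum each even at absolute zero: the zero-point energy; its change on the way to the saddle point goes into the barrier. The barrier goes from 38.5 kcal/mol in electronic energy to 36.1 kcal/mol with zero-point energy: by -2.4 kcal/mol. Four in five of 491 counted reactions of the class show a correction from -2.8 kcal/mol to -2.1 kcal/mol, median -2.5 kcal/mol. Among these reactions a correction of -2.5 kcal/mol brought the electronic barrier to the one with zero-point energy, within a margin of 0.4 kcal/mol, in at least four cases in five. What the median correction gives here, 36.0 kcal/mol, misses the computed 36.1 kcal/mol by 0.1 kcal/mol: inside the margin.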